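Take the reaction as drawn, and look straight at what sits on the atoms that react: `O=C(C(F)(F)F)[C:4](CCC/[CH:2]=[CH:5]/[CH:7]=[CH2:1])=[CH2:3]>>O=C(C(F)(F)F)[C@:4]12CCC[C@H:2]1[CH:5]=[CH:7][CH2:1][CH2:3]2`. The step drawn here, read from left to right, is an intramolecular Diels-Alder reaction.

What sits on C4? A carbonyl group, and the carbonyl carbon carries a trifluoromethyl group, so C4 stands right next to the carbonyl of a trifluoromethyl ketone. C4 also holds a chain of three methylene groups, and it is doubly bonded to C3, a methylene end with two hydrogens. Where does that chain lead? Its other end is C2, which bears one hydrogen and is doubly bonded to C5. C5 bears one hydrogen as well and is joined by a single bond to C7. C7, with its own hydrogen, is doubly bonded to C1, a second methylene end. The double bond between C2 and C5 is drawn trans: the chain on C2 and C7 on C5 stand on opposite sides of it.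

So you have one molecule that holds both reacting parts. C2, C5, C7 and C1 make up the diene, C3 and C4 make up the alkene, and the three methylene groups tie C4 to C2.

Which bonds change? Two bonds form: C1-C3 forms between the two methylene ends, and C2-C4 forms between the two atoms that carry the chain. C3-C4 drops to a single bond. C5-C2 drops to a single bond, C1-C7 drops to a single bond, and C7-C5 rises to a double bond.

What is new in the product? A six-membered ring of C1, C3, C4, C2, C5 and C7, fused along C2-C4 to a five-membered ring that contains the three methylene groups. C4 now has four carbon neighbours, one of them the carbonyl carbon of the ketone.

Counted from the reactant at its lowest located minimum; in this class one molecule passes through the saddle point; all at B3LYP-D3(BJ)/def2-SVP in the gas phase, the geometries and harmonic frequencies too. The energy that vibrations keep at absolute zero, the zero-point energy, differs between starting point and saddle point: that difference is added. The barrier goes from 18.6 kcal/mol in electronic energy to 19.4 kcal/mol with zero-point energy: by +0.8 kcal/mol. 338 reactions of the class are counted: their median correction is +0.8 kcal/mol, and four of five run from +0.4 kcal/mol to +1.1 kcal/mol. For a further reaction of the class: its electronic barrier plus 0.8 kcal/mol, margin 0.4 kcal/mol: enough in at least four of five counted reactions. Here: 19.4 kcal/mol by the sum, 19.4 kcal/mol by the calculation: 0.0 kcal/mol apart, inside the margin.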